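Groups first, as drawn in `C[C:2]#[N+:7][O-:5].O=C1C=CC(=O)[CH:8]=[C:4]1Br>>C[C:2]1=[N:7][O:5][C@:4]2(Br)C(=O)C=CC(=O)[C@H:8]12`: C2 carries a methyl group, C4 carries a bromine, and C8 carries a hydrogen. C4 and C8 each sit next to a ring carbonyl group, a different one for each atom.

Now the two molecules. `C[C:2]#[N+:7][O-:5]` is acetonitrile oxide, a short chain of methyl group, C2, N7 and O5. C2 is triple-bonded to N7, N7 has the formal plus charge and O5 the formal minus charge. `O=C1C=CC(=O)[C:4](Br)=[CH:8]1` is a bromobenzoquinone: a six-membered ring with two carbonyl groups across from each other and two ring double bonds. One of these double bonds is C8-C4, the one with the bromine on it. The other carries two hydrogens and stays as drawn in the product.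

What happens: the two ends of the chain attach to the two ends of that ring double bond. The C2-C8 bond forms and the O5-C4 bond forms, in the same step. C8-C4 drops to a single bond. C2-N7, a triple bond in the chain, is drawn as a double bond in the product, and the formal charges on N7 and O5 are gone. At the transition state the reacting atoms form a ring of five atoms.

The product `C[C:2]1=[N:7][O:5][C@:4]2(Br)C(=O)C=CC(=O)[C@H:8]12` has a new five-membered ring, an isoxazoline, fused to the old six-membered ring. Going round the new ring, the atoms run C2, N7, O5, C4, C8, and C8-C4 is the bond shared by both rings. The methyl group stays on C2. The bromine stays on C4, which now also holds O5, C8 and a carbonyl carbon. The hydrogen stays on C8, which now also holds C2, C4 and the other carbonyl carbon. Both carbonyl groups remain in the six-membered ring, one on each side of the shared bond, and C4 and C8 are drawn as stereocentres.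

54 reactions that we have computed ourselves make up a card of this reaction's class: each, as drawn, a 1,3-dipolar cycloaddition of a nitrile oxide to an alkene, each with a path that joins its two ends; all of them pair a nitrile oxide with a doubly activated cyclic alkene; the same holds of this reaction, which is not one of them. A barrier counts from the separated molecules; all energies are electronic, at ωB97M-V/def2-TZVP//B3LYP-D3(BJ)/def2-SVP in the gas phase. From 5.1 kcal/mol to 12.6 kcal/mol run the middle eight tenths of the card's barriers; their median, 7.4 kcal/mol, is what the card estimates for this reaction. As an estimate for a member left out, the median of the others has a mean absolute error of 2.3 kcal/mol; for 56% of the members it lies within two kcal/mol. For this reaction the calculation gives a barrier of 8.4 kcal/mol. This barrier lies inside the span in which eight of ten of the card's barriers lie. The estimate came out 1.0 kcal/mol too low, a miss smaller than the card's mean error of 2.3 kcal/mol. At the saddle point, for C2-C8 the card's middle eight tenths run from 2.11 Å to 2.24 Å; the median of all, 2.16 Å, is the estimate; the calculated length, 2.08 Å, lies 0.08 Å from it; for O5-C4 the card's middle eight tenths run from 2.20 Å to 2.38 Å; the median of all, 2.29 Å, is the estimate; the calculated length, 2.32 Å, lies 0.03 Å from it. Of the two forming bonds, estimate and calculation have the same one as the longer: O5-C4. As judged by how far its bonds have changed, the saddle point is early.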